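Which bonds have to be made and broken in `N#C[C:9]1=[CH:7]C[CH:8]=[CH:4]1.N#C[C:2]#[CH:3]>>N#C[C:9]1=[CH:4][C@H:8]2C[C@@H:7]1[C:2](C#N)=[CH:3]2`, and what is each molecule on the two sides? The step drawn here, read from left to right, is a Diels-Alder reaction with an alkyne as the dienophile. The two bonds that have to be made are C7-C2 and C8-C3, both single bonds in the drawn product. None is broken outright: C7-C9 drops to a single bond, C4-C8 drops to a single bond and C2-C3 drops to a double bond, while C9-C4 rises to a double bond. The diene `N#C[C:9]1=[CH:7]C[CH:8]=[CH:4]1` is a five-membered carbon ring: C7, C9, C4 and C8 form its diene unit, and a methylene group links C7 and C8. C9, an inner carbon of that unit, carries a cyano group, while C4 and the end carbons C7 and C8 each carry one hydrogen. The dienophile `[CH:3]#[C:2]C#N` is a terminal alkyne: C2 carries a second cyano group and C3 carries one hydrogen. The product `N#C[C:2]1=[CH:3][C@H:8]2[CH:4]=[C:9](C#N)[C@@H:7]1C2` is bicyclic. C7, C9, C4, C8, C3 and C2 form its six-membered ring, and the methylene group bridges C7 and C8 across that ring. C7 and C8, now bridgehead carbons, are stereocentres. Each reaction energy is taken between the separate, relaxed molecules of the two sides; the geometries come from B3LYP-D3(BJ)/def2-SVP and stay the same at both levels; electronic energies in the gas phase are used throughout. This step's reaction energy reads -38.1 kcal/mol at B3LYP-D3(BJ)/def2-SVP and -32.0 kcal/mol at B3LYP-D3(BJ)/def2-TZVP; that is a shift of +6.1 kcal/mol. In this class, with 121 steps counted, shifts run from +4.9 kcal/mol to +8.3 kcal/mol in eight cases of ten, with a median of +5.7 kcal/mol; this step is among those counted and lies inside that span. With a further step of this class in hand, its reaction energy at B3LYP-D3(BJ)/def2-SVP plus 5.7 kcal/mol stands for the one at B3LYP-D3(BJ)/def2-TZVP, allowing 2.6 kcal/mol, that span's farthest reach from its median; it is the shift's spread that the margin measures: how near either level comes to the true value is another matter. On this step: -38.1 kcal/mol plus 5.7 kcal/mol gives -32.4 kcal/mol; at B3LYP-D3(BJ)/def2-TZVP the calculation gives -32.0 kcal/mol; the two values lie 0.4 kcal/mol apart, inside the margin.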